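`Cc1cc(C[C@H]2SC(=O)NC2=O)cc(C)c1N(CC1CC1)c1cc(C(C)C)c(OC[CH:9]=[CH2:7])[c:6]c1`

The bonds to watch are C7-C6 and C7-C9, in this step: `Cc1cc(C[C@H]2SC(=O)NC2=O)cc(C)c1N(CC1CC1)c1cc(C(C)C)c(OC[CH:9]=[CH2:7])[c:6]c1>>Cc1cc(C[C@H]2SC(=O)NC2=O)cc(C)c1N(CC1CC1)c1cc(C(C)C)c2[c:6](c1)[CH2:7][CH:9]CO2`. C7-C6 forms, and the drawn structures break no bond. C7-C9 becomes single. Read left to right, the step is a six-membered ring closure by an aryl radical onto an allyl group.

What sits on and next to the reacting atoms? In the reactant, C6 is a ring carbon that carries the radical and bears no substituent. One ring neighbour of C6 bears the ether oxygen, and the next ring carbon beyond that bears the isopropyl group. A methylene group joins the oxygen to C9, and C7 is the terminal carbon of the double bond. In the product, C7 is bonded to C6, and the radical sits on C9.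

So you have three questions. How long are C7-C6 and C7-C9 at the saddle? What is the barrier? Where does the step finish?

Take the lengths. The transition state shows C7-C6 measuring 2.32 Å in the transition state, alongside C7-C9 measuring 1.34 Å at the saddle point. For comparison, the reactant has C7-C9 of length 1.32 Å at the path's start. And the product? There you find C7-C9 at 1.49 Å at the end of the path and C7-C6 measuring 1.51 Å at the path's product end.

Now to the energies: gas-phase electronic energy is meant, counted from the starting minimum. The neural network potential OrbMol v2 produced both energies and geometries. How high is the climb? The computation finds a 7.7 kcal/mol barrier. And where does the step finish? It closes with a -37.4 kcal/mol reaction energy, between the minima at either end. The barrier comes from a single initial conformer. The potential approximates ωB97M-V/def2-TZVPD.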